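`C=[CH:8]C.[H]/N=[CH:3]/[NH2:1]`

Student: What does a methyl group on C3, in place of a hydrogen, do to the barrier of this exchange between propene and an amidine?

Begin with the drawings. The hydrogen member is `C=[CH:8]C.[H]/N=[CH:3]/[NH2:1]>>[H]/N=[CH:3]/[C:8](=C)C.[NH3:1]`, and the methyl member is `C=[CH:8]C.[H]/N=[C:3](\C)[NH2:1]>>[H]/N=[C:3](\C)[C:8](=C)C.[NH3:1]`. Propene, `C=[CH:8]C`, is the same in both. Its carbon C8 carries H8, a methyl group and the double bond to the methylene end. In the amidine, C3 carries the amino nitrogen N1, the imine nitrogen and the group that varies. Between reactants and products C8-C3 forms and H8-N1 forms, while C8-H8 breaks and N1-C3 breaks, and ammonia is the second product. The reacting atoms form a ring of four atoms at the transition state. The varied group sits directly on C3, an atom that gains one bond and gives up another.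

From the structures alone, the forecaster reasoned that a hydrogen on C3 would leave room for the approach of C8. It reasoned that a methyl there would stand beside the forming carbon-carbon bond and beside the methyl on C8. The forecaster thought that the methyl would also donate to C3 and weaken its capacity to accept the incoming carbon, and it judged this the weaker of the two effects. With both effects pointing one way, the forecaster expected the hydrogen member to have the lower barrier, and it expected a moderate gap.

A word on conventions: energies are given in electronic energy at B3LYP-D3/TZVP in the gas phase, unless something else is named, and a barrier is counted from the separate reactants, each as the data set optimised it on its own. The energies are the RGD1 data set's own, at B3LYP-D3/TZVP; the set assigned each saddle point to its reaction with a trained classifier and reports no path followed from any of them at a DFT level; bond orders and charges are ours, at B3LYP-D3(BJ)/def2-SVP on the data set's geometries. On which member lies below: the blind forecast that the hydrogen member would have the lower barrier holds: the barrier in electronic energy at B3LYP-D3/TZVP in the gas phase (above the separate reactants, each as the data set optimised it on its own) for the methyl member, 76.4 kcal/mol, is higher than that for the hydrogen member, 74.8 kcal/mol. The calculation finds that the barrier in electronic energy at B3LYP-D3/TZVP in the gas phase (above the separate reactants, each as the data set optimised it on its own) of the methyl member lies 1.6 kcal/mol above that of the hydrogen member. The blind forecast of 3.0 kcal/mol for the gap by which the hydrogen member would lie below the other, both barriers taken in electronic energy at B3LYP-D3/TZVP in the gas phase (above the separate reactants, each as the data set optimised it on its own), came out 1.4 kcal/mol too large, which counts as a hit.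

Now the two transition states, bond by bond; bond orders are Wiberg bond orders in the IAO basis, at B3LYP-D3(BJ)/def2-SVP on the data set's geometries. The methyl stands on C3. The bond to ask about is the new carbon-carbon bond: the share of its change in bond order that C8-C3 has made at the transition state of the hydrogen member, 32%, and the share of its change in bond order that C3-C8 has made at the transition state of the methyl member, 29%, are about the same. For the other bond at C3, the one to nitrogen, the share of its change in bond order that N1-C3 has made at the transition state of the hydrogen member, 27%, and the share of its change in bond order that C3-N1 has made at the transition state of the methyl member, 27%, are about the same. Then the hydrogen transfer, which is one atom away from the varied group: the share of its change in bond order that C8-H8 has made at the transition state of the hydrogen member, 78%, and that at the transition state of the methyl member, 81%, are about the same, and the share of its change in bond order that H8-N1 has made at the transition state of the hydrogen member, 66%, and the share of its change in bond order that N1-H8 has made at the transition state of the methyl member, 70%, are about the same.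

Within the hydrogen member, at the transition state of the hydrogen member, C8-H8 is further along than C8-C3, and at the transition state of the hydrogen member, N1-C3 is less advanced than H8-N1. Within the methyl member, at the transition state of the methyl member, C3-C8 is less advanced than C8-H8, and at the transition state of the methyl member, C3-N1 is less advanced than N1-H8.

On how evenly the four bonds change, the synchronicity at the transition state of the hydrogen member, 0.72, and that at the transition state of the methyl member, 0.70, are about the same. For the average over the four, the mean share of their change in bond order that the four forming and breaking bonds have made at the transition state of the hydrogen member, 51%, and that at the transition state of the methyl member, 52%, are about the same, and the transition state is central in both members. Last, the two product sides: the reaction energy in electronic energy at B3LYP-D3/TZVP in the gas phase (between the molecules of the two sides, each as the data set optimised it on its own) for the hydrogen member, -0.4 kcal/mol, is lower than that for the methyl member, 1.8 kcal/mol.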